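Which bonds are made and broken in `COC(=O)[C:8]1=[C:3](C(=O)C(F)(F)F)[O:7][C:1](=[O:4])[C:10]1=[O:6]>>COC(=O)[C:8]([C:3](C(=O)C(F)(F)F)=[O:7])=[C:10]=[O:6].[C-:1]#[O+:4]`, and what margin does this step leave for a further reaction of its class?

As drawn, from left to right, this step is a loss of carbon monoxide from a furan-2,3-dione to an alpha-oxoketene.

Two bonds have to be broken, O7-C1 and C1-C10, and no bond has to be made between atoms that were unbonded; every other change is a change of order between atoms that are joined in the reactant. The reactant is one neutral molecule built on a five-membered ring, and the ring runs through O7, C1, C10, C8 and C3 in that sequence. Both bonds to be broken end at C1, the ring carbon that is bonded to O7 and C10 and bears O4 as a carbonyl oxygen. Its neighbour C10 bears O6 as a further carbonyl oxygen and is bonded to C8 by a single bond. C8 and C3 are joined by the double bond of the ring. C8 bears the methyl ester group. C3 is bonded to the ring oxygen O7 and bears a carbonyl group that carries a trifluoromethyl group. As drawn, the ester group and this trifluoromethyl ketone group keep all their own bonds.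

Breaking O7-C1 and C1-C10 removes C1 and O4 from the ring as a molecule of two atoms, and C1-O4 goes from the double bond of a ring carbonyl to the triple bond of carbon monoxide, with a formal negative charge on C1 and a formal positive charge on O4. The remaining atoms form an open chain. In it, O7-C3 rises to a double bond, and C3 is a ketone carbon. C8-C3 drops to a single bond. C10-C8 rises to a double bond, and C8, C10 and O6 form the cumulated unit of a ketene, with C8 bearing the ester group and C3.

Counted from the reactant at its lowest located minimum; in this class one molecule passes through the saddle point; all at B3LYP-D3(BJ)/def2-SVP, geometries and harmonic frequencies too, as an ideal gas at 298.15 K and 1 atm.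

The Gibbs free energy of activation is the electronic barrier plus the changes in zero-point energy and thermal enthalpy, plus the entropy term, which is minus the temperature times the change in entropy.

19.6 kcal/mol in electronic energy, 16.7 kcal/mol in free energy: a correction of -2.9 kcal/mol.

One molecule keeps its translation and nearly all its rotation: the entropy term alone comes to -1.0 kcal/mol.

Over 313 counted reactions of the class: a median of -4.0 kcal/mol, -4.5 kcal/mol to -3.2 kcal/mol for four in five; here it lies over that range.

Taking 4.0 kcal/mol off the electronic barrier of each of these reactions gave the one in free energy to within 0.8 kcal/mol in at least four cases in five: the margin to keep.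

What the median correction gives here, 15.6 kcal/mol, misses the computed 16.7 kcal/mol by 1.1 kcal/mol: outside the margin.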